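`CO[B:7](OC)[CH2:3][C:6]#[CH:8].CC[CH:5]=[O:9]>>CC[C@@H:5]([CH:8]=[C:6]=[CH2:3])[O:9][B:7](OC)OC`

`CO[B:7](OC)[CH2:3][C:6]#[CH:8].[CH2:5]=[O:9]>>CO[B:7](OC)[O:9][CH2:5][CH:8]=[C:6]=[CH2:3]`

One class holds both reactions shown: taken from left to right as drawn, either one is a propargylboration of an aldehyde, in which the far end of the triple bond takes the carbonyl carbon over a ring of six.

The left-hand side of both the ethyl member and the hydrogen member holds the same boron compound: B7 carries two methoxy groups and C3, and C3 is joined to C6, which is triply bonded to the terminal carbon C8. Beside it stands an aldehyde, with C5 as its carbonyl carbon and O9 as its oxygen: propanal in the ethyl member, formaldehyde in the hydrogen member. The right-hand side of each reaction is one molecule, an allene with the chain C3, C6, C8, in which C8 is bonded to C5 and O9 links C5 to B7. The bonds C8-C5 and B7-O9 are new on the right, and C3-B7 is gone. O9-C5 drops to a single bond, C6-C3 rises to a double bond, and C8-C6, triple on the left, is double on the right. The one group changed sits on C5, an atom whose bonds change: the ethyl member has an ethyl group there, the hydrogen member a hydrogen atom. On the left that is the carbonyl carbon; on the right it is the carbon between O9 and C8. On the right, C5 of the ethyl member is a stereocentre, drawn with one configuration; C5 of the hydrogen member, bearing two hydrogen atoms, is none.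

Both reaction energies are defined alike: the difference between the separate, relaxed molecules of the two sides, with the left-hand side subtracted; lower means further towards the negative; at 1.0 kcal/mol or less apart, two reaction energies are too close to call; the reaction energies compared are electronic ones, for the gas phase; the four numbers rest on the structures optimised at B3LYP-D3(BJ)/def2-SVP.

Taken at M06-2X/def2-TZVP, the reaction energy is -45.2 kcal/mol in the ethyl member's case and -51.3 kcal/mol in the hydrogen member's; the hydrogen member's reaction energy is the lower of the two, by 6.1 kcal/mol.

The ethyl member's reaction energy at ωB97M-V/def2-TZVP amounts to -43.3 kcal/mol, the hydrogen member's to -48.8 kcal/mol, so that the hydrogen member lies 5.5 kcal/mol lower.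

Subtracting the ethyl member's reaction energy from the hydrogen member's gives the energy of a formal exchange: the hydrogen member's reaction forwards, the ethyl member's backwards.

The shifts from M06-2X/def2-TZVP to ωB97M-V/def2-TZVP are +1.9 kcal/mol (the ethyl member) and +2.5 kcal/mol (the hydrogen member); with its sign, the difference is -6.1 kcal/mol before and -5.5 kcal/mol after the change, 0.6 kcal/mol apart.

For this class the count runs over 37 pairs, which draw on 41 reactions: 0.5 kcal/mol is the median size of a difference's change, 1.7 kcal/mol that of a reaction energy's shift; in eight pairs out of ten the change is 0.7 kcal/mol or less; of 30 pairs with a lower member at M06-2X/def2-TZVP, that member is still the lower at ωB97M-V/def2-TZVP in 25, the other one in none, and the call is too close in 5; this pair is one of the pairs counted for the class.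

Looking ahead to the next pair of this class, take the difference as it stands at M06-2X/def2-TZVP and use that value at ωB97M-V/def2-TZVP: eight pairs out of ten stay within 0.7 kcal/mol; of the 30 ranked pairs the ranking survives in 25; one reaction energy alone shifts by 1.7 kcal/mol in the median, at least double the 0.5 kcal/mol of a difference; agreement between the two settings is counted; the accuracy of either level is a separate matter.

Carried over unchanged, this pair's difference would be off by 0.6 kcal/mol, within the 0.7 kcal/mol allowed; the ranking is the same both times: the hydrogen member lies lower at M06-2X/def2-TZVP and at ωB97M-V/def2-TZVP.

How often such an estimate holds was counted on some computed cases of the class; for further cases it may hold less often.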